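First look at `C[C:9]1=[N+:8]([O-:7])CCC1.COCC[C:2]#[CH:3]>>COCC[C:2]1=[CH:3][O:7][N:8]2CCC[C@@:9]21C`: the forecaster reasoned that C9 would be the awkward atom of the step. The step drawn here, read from left to right, is a 1,3-dipolar cycloaddition of a nitrone to an alkyne. For these notes, partner A is `C[C:9]1=[N+:8]([O-:7])CCC1`, which bears O7, N8 and C9, and partner B is `[CH:3]#[C:2]CCOC`, which bears C2 and C3.

Reading the drawing before anything else. C9 is double-bonded to N8 and carries the methyl group. N8 bears O7 and a positive charge, and O7 bears the negative charge. C9 and N8 sit in a five-membered ring with three methylene groups. In partner B, C3 is the terminal alkyne carbon with its hydrogen, and C2 carries the methoxyethyl chain. C9-C2 and O7-C3 form, C9-N8 drops to a single bond, and the triple bond C2-C3 ends as a double bond. That closes a new five-membered ring of C2, C3, O7, N8 and C9, and C9 ends up quaternary.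

Back to the forecaster's line of thought. The forecaster reasoned that the methyl group and the ring methylene at C9 would push the carbon-carbon bond to a longer distance at the transition state. It reasoned that pyramidalizing C9 would cost energy as well. The forecaster judged that the plain alkyl chain would not narrow the orbital gap much. Bending the alkyne should add a geometric price on top. The forecaster argued that the substituted ends of both partners would meet at C9-C2, and that this would be the more demanding arrangement. The forecaster expected a reactive nitrone and a strongly exothermic step to keep the transition state from being very late. The forecaster guessed a figure for the barrier above the complex from all of this. The forecaster expected O7-C3 to be somewhat more advanced than C9-C2 because the quaternary centre would hold C9-C2 back. The forecaster pictured a central transition state with both forming bonds still stretched.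

Now the calculation, and the conventions for everything below: the level is ωB97M-V/def2-TZVP//B3LYP-D3(BJ)/def2-SVP in the gas phase, the energies are given in electronic energy with zero-point energy and a barrier is counted from the complex of the two partners, unless something else is named. The saddle point itself is a true one, with a single imaginary frequency of 432i cm-1.

How high is the climb? One figure for it is a barrier of 8.5 kcal/mol in electronic energy above the separated molecules at B3LYP-D3(BJ)/def2-SVP in the gas phase. The second figure is a barrier of 23.0 kcal/mol in electronic energy with zero-point energy above the complex of the two partners at ωB97M-V/def2-TZVP//B3LYP-D3(BJ)/def2-SVP in the gas phase. The blind forecast of 19.5 kcal/mol for the barrier in electronic energy with zero-point energy above the complex of the two partners at ωB97M-V/def2-TZVP//B3LYP-D3(BJ)/def2-SVP in the gas phase proved 3.5 kcal/mol too low. Across the whole path there is a reaction energy of -33.4 kcal/mol in electronic energy with zero-point energy between the minima at the two ends of the path at ωB97M-V/def2-TZVP//B3LYP-D3(BJ)/def2-SVP in the gas phase.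

Next, what reshaping the partners costs. The electronic distortion energy of partner A at B3LYP-D3(BJ)/def2-SVP in the gas phase, 15.8 kcal/mol, is larger than that of partner B, 13.9 kcal/mol. On the other side of the ledger sits an electronic interaction energy of -21.1 kcal/mol between the two distorted partners at the transition state at B3LYP-D3(BJ)/def2-SVP in the gas phase. Pairing the frontier orbitals across the two molecules, the gap from the HOMO of partner A to the LUMO of partner B at B3LYP-D3(BJ)/def2-SVP, 6.5 eV, is smaller than the gap from the HOMO of partner B to the LUMO of partner A at B3LYP-D3(BJ)/def2-SVP, 6.9 eV.

Then the geometry of the saddle point, one forming bond at a time. The optimised structure has a C9-C2 distance of 2.26 Å at the transition state. The forecast of 2.30 Å for C9-C2 proved 0.04 Å too long, which counts as a hit. The other new contact comes out at an O7-C3 distance of 2.01 Å. The forecast of 2.18 Å for O7-C3 proved 0.17 Å too long. For scale, the product has a C9-C2 distance of 1.53 Å at the product end of the path and an O7-C3 distance of 1.36 Å. In the motion over the saddle, C9-C2 makes up 55% of the stretching of the two forming bonds in the imaginary mode, and O7-C3 makes up 45% of the stretching of the two forming bonds in the imaginary mode.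

How far along is all this? A definition to keep straight: by bond order is meant the Wiberg bond order in the IAO basis, by charge the IAO charge, at B3LYP-D3(BJ)/def2-SVP. The forming pair stands at a bond order of 0.31 for C9-C2 at the transition state and a bond order of 0.37 for O7-C3. On the old bonds the calculation has a bond order of 1.34 for C9-N8, a bond order of 2.46 for C2-C3 and a bond order of 1.21 for N8-O7. Then the charge on each molecule: partner A has given up 0.07 e of charge at the transition state, and partner B has taken up 0.07 e of charge at the transition state. In terms of progress, C9-C2 has made 32% of its change in bond order at the transition state, and O7-C3 has made 34% of its change in bond order. Averaging the pair, the two forming bonds have made 33% of their change in bond order on average. Where does that put the saddle point on the path? The blind forecast that the transition state would be central does not hold: the transition state is early.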